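How far along its path does the saddle point of the step `COC(=O)C[C:5](=[CH2:9])[CH-:7][N+:8]#[C:2]C>>COC(=O)C[C:5]1=[CH:7][N:8]=[C:2](C)[CH2:9]1` lie, and where does that place this step among the steps of its class?

The bond to be made is C2-C9, the bonds that have to give up order are C5-C9 and C2-N8, and C7-C5 has to gain double-bond character. The step drawn here, read from left to right, is a 1,5-electrocyclisation of a C-vinyl nitrile ylide.

The reactant `[CH2:9]=[C:5]([CH-:7][N+:8]#[C:2]C)CC(=O)OC` is an open chain. Its C2 carries a methyl group and is joined to N8 by a triple bond. N8 carries a formal positive charge, and its neighbour C7 carries a formal negative charge and one hydrogen. C7 is joined to C5, the branching carbon of the vinyl unit. C5 holds the methylene end C9 by a double bond, and its third substituent is a methylene group that carries the methyl ester group. The chain C2, N8, C7, C5, C9 therefore has five atoms, and its two ends are the carbon with the methyl group and the unsubstituted methylene carbon. Of these five atoms, C2 bears the methyl group, C5 the ester-bearing methylene group, C7 one hydrogen, C9 two hydrogens, and N8 nothing beyond its two chain neighbours.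

The new bond C2-C9 joins the two ends of that chain, so a five-membered ring results, with nitrogen as its one heteroatom. The product is `COC(=O)C[C:5]1=[CH:7][N:8]=[C:2](C)[CH2:9]1`. Walking round its ring, the atoms run N8, C2, C9, C5, C7 and back to N8. C5-C9 drops to a single bond, and C7-C5 rises to a double bond. C2-N8, drawn as a triple bond in the reactant, is drawn as a double bond in the product. The formal charges on N8 and C7 are gone from the drawn product. C2 keeps its methyl group, C7 keeps its hydrogen, and C9 is now a ring methylene between C2 and C5. The ester group stands outside the ring, one methylene group away from C5, on the side chain that C5 has carried from the start.

A bond's progress is the share made of its change in Wiberg bond order from end to end of the path; the energies, electronic, in the gas phase, at B3LYP-D3(BJ)/def2-SVP, count from the minimum at the reactant end of the path. 12.9 kcal/mol is the barrier, -43.4 kcal/mol the reaction energy. The saddle point has C2-C9 at 2.44 Å (bond order 0.32). 25%: so far the forming bond has come at the saddle point; over 66 steps of the class, computed alike, the median is 25%, and the middle eight tenths run from 24% to 25%: this step lies at the upper edge of that span, within a point of its end. These steps split at their median reaction energy, -42.9 kcal/mol: the more downhill half has its saddle points at a median of 24%, the other half at 25%: within a point of each other: in this class the two halves do not part; this step is of the more downhill half. Its class beside two others computed alike, in the order of their median reaction energies; each gives that median and the median of how far the bonds have come at the saddle points: this step's own class, 66 steps: -42.9 kcal/mol, 25%; 54 steps of the kind a transfer of two hydrogens from an amine borane to an imine: -19.8 kcal/mol, 38%; 494 steps of the kind a retro-hetero-Diels-Alder loss of carbon dioxide from a 3,6-dihydro-2-pyranone to a diene: -0.4 kcal/mol, 53%. Within one point of the median of this step's class: there lie eight of ten or more of its steps, and so much a next step of the class has to allow for. With the geometries unchanged, a better level, ωB97M-V/def2-TZVP, gives this step a reaction energy of -52.1 kcal/mol. At ωB97M-V/def2-TZVP the median reaction energy for this step's class would be about -51 kcal/mol in place of -42.9 kcal/mol.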